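The bonds we have to account for stand in one line on the board: `Cl/[CH:5]=[CH:9]/[CH:3]=[CH2:1].Fc1cc(F)cc(C[CH:7]=[O:4])c1>>Fc1cc(F)cc(C[C@H:7]2[CH2:1][CH:3]=[CH:9][C@H:5](Cl)[O:4]2)c1`. C1-C7 is one new bond and C5-O4 is the other. Reading across the two sides, C7-O4 drops to a single bond, C1-C3 drops to a single bond, and C9-C5 drops to a single bond, while C3-C9 rises to a double bond. On the left we have two separate molecules: a chain running C1, C3, C9, C5 with chlorine on C5, and a carbonyl group C7-O4 whose carbon carries a methylene group and a difluorinated benzene ring. On the right we have one ring of six atoms, made of C7, C1, C3, C9, C5 and O4.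

The step drawn here, read from left to right, is a hetero-Diels-Alder reaction of a diene with a heterodienophile.

At the saddle point the reacting atoms form a ring of six atoms, and the shape is exo. We locate that saddle point and the minima on both sides by optimisation at B3LYP-D3(BJ)/def2-SVP in gas phase, and every other level on our board is a single point on those geometries.

Three questions go up now. How high is the saddle point above the two separate molecules? How much energy separates the two sides? How far does each number differ from level to level?

Unless the sentence names something else, read every energy as electronic energy at B3LYP-D3(BJ)/def2-SVP in the gas phase and every barrier as measured from the separated molecules. For the saddle point, the calculation gives a barrier of 16.9 kcal/mol at B3LYP-D3(BJ)/def2-SVP in the gas phase, in electronic energy, above the separated molecules. For the step as a whole, we write down a reaction energy of -34.3 kcal/mol at B3LYP-D3(BJ)/def2-SVP in the gas phase, in electronic energy, between the separate, relaxed molecules of the two sides.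

Now the single points, one basis set after another, beginning with B3LYP-D3(BJ)/6-31G(d). The saddle point here stands at a barrier of 16.2 kcal/mol at B3LYP-D3(BJ)/6-31G(d)//B3LYP-D3(BJ)/def2-SVP in the gas phase, in electronic energy, above the separated molecules. Beside it we write a reaction energy of -34.8 kcal/mol at B3LYP-D3(BJ)/6-31G(d)//B3LYP-D3(BJ)/def2-SVP in the gas phase, in electronic energy, between the separate, relaxed molecules of the two sides. Going from B3LYP-D3(BJ)/def2-SVP to B3LYP-D3(BJ)/6-31G(d)//B3LYP-D3(BJ)/def2-SVP, in electronic energy in the gas phase, moves the barrier, counted from the separated molecules, by 0.7 kcal/mol: the two values count as about the same.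

The next name on the board is B3LYP-D3(BJ)/def2-TZVP. Here we have a barrier of 21.0 kcal/mol at B3LYP-D3(BJ)/def2-TZVP//B3LYP-D3(BJ)/def2-SVP in the gas phase, in electronic energy, above the separated molecules. Beside it goes a reaction energy of -27.1 kcal/mol at B3LYP-D3(BJ)/def2-TZVP//B3LYP-D3(BJ)/def2-SVP in the gas phase, in electronic energy, between the separate, relaxed molecules of the two sides. Going from B3LYP-D3(BJ)/def2-SVP to B3LYP-D3(BJ)/def2-TZVP//B3LYP-D3(BJ)/def2-SVP, in electronic energy in the gas phase, raises the barrier, counted from the separated molecules, by 4.1 kcal/mol.

Two names remain, and we take M06-2X/6-31G(d) next. The saddle point now stands at a barrier of 19.3 kcal/mol at M06-2X/6-31G(d)//B3LYP-D3(BJ)/def2-SVP in the gas phase, in electronic energy, above the separated molecules. Next to it we note a reaction energy of -40.1 kcal/mol at M06-2X/6-31G(d)//B3LYP-D3(BJ)/def2-SVP in the gas phase, in electronic energy, between the separate, relaxed molecules of the two sides. Going from B3LYP-D3(BJ)/def2-SVP to M06-2X/6-31G(d)//B3LYP-D3(BJ)/def2-SVP, in electronic energy in the gas phase, raises the barrier, counted from the separated molecules, by 2.4 kcal/mol.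

That leaves ωB97X-D/def2-TZVP. We write up a barrier of 24.1 kcal/mol at ωB97X-D/def2-TZVP//B3LYP-D3(BJ)/def2-SVP in the gas phase, in electronic energy, above the separated molecules. Its partner on the board is a reaction energy of -32.5 kcal/mol at ωB97X-D/def2-TZVP//B3LYP-D3(BJ)/def2-SVP in the gas phase, in electronic energy, between the separate, relaxed molecules of the two sides. Going from B3LYP-D3(BJ)/def2-SVP to ωB97X-D/def2-TZVP//B3LYP-D3(BJ)/def2-SVP, in electronic energy in the gas phase, raises the barrier, counted from the separated molecules, by 7.2 kcal/mol.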